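The forecaster could see the structures, the bonds that change, the level of theory and the medium; it could see no energy, no length and no charge from the calculation. The step as drawn is `C[C:1](C)([C:2](=[O:6])[O-:5])[C:9](C1OCCO1)=[O:4]>>C[C:1](C)=[C:9](C1OCCO1)[O-:4].[C:2](=[O:6])=[O:5]`. The step drawn here, read from left to right, is a loss of carbon dioxide from a beta-keto carboxylate.

What can anyone read off that drawing? C1 is a quaternary carbon: it bears two methyl groups and is bonded to the carboxylate carbon C2 and to the ketone carbon C9. The carboxylate holds O5 and O6, with the formal negative charge drawn on O5. C9 carries O4 and a ring carbon. That ring is five-membered and holds two oxygen atoms. C2-C1 breaks. C1-C9 rises to a double bond, C9-O4 drops to a single bond and O5-C2 rises to a double bond. On the right stand a carbon dioxide molecule and an anion with the negative charge drawn on O4. The drawing leaves three things open: how high the step stands, how far C2 has moved from C1 at the saddle point, and how the change is shared among the bonds there.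

Take the height. The forecaster reasoned that the electron pair left on C1 would flow into the neighbouring carbonyl and that O4 would take up the negative charge. It argued that the two methyl groups on C1 should ease the step as that centre relaxed toward planarity. It thought the two ring oxygens would make the carbonyl a better acceptor of the pair. It assumed the continuum would treat the departing carboxylate and the forming enolate oxygen about equally. The forecaster also reasoned that a full carbon-carbon single bond would have to break from a reactant with its charge already spread over O5 and O6. It concluded that this substitution should keep the barrier toward the favourable end of its estimate.

For the saddle point the forecaster expected a stretched C2-C1 bond that would still be short of a nonbonded distance. It reasoned that the enolate would be only partly formed and that the carbon dioxide would still be bending toward linearity. It concluded that the transition state would be central and that charge transfer from the carboxylate to the enolate oxygen would be part-way complete.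

Is there a true saddle point between the two ends of the path? The optimised structure has a single imaginary frequency of 186i cm-1. Next, how long is the bond that breaks? The structures have C2-C1 measuring 1.57 Å at the reactant end of the path, and then C2-C1 measuring 2.63 Å at the transition state. The forecast of 2.15 Å for C2-C1 came out 0.48 Å too short.

A length leaves open how much bonding survives at that distance, and a measure has to be named for that. Charges are IAO charges and bond orders are Wiberg bond orders in the IAO basis, at B3LYP-D3(BJ)/ma-def2-SVP (with p functions on hydrogen). C2-C1 has made 90% of its change in bond order at the transition state, and the saddle point has a bond order of 0.10 for C2-C1. What about the bonds at the ketone end? They stand at a bond order of 1.48 for C1-C9 and a bond order of 1.35 for C9-O4. And those around the departing carbon? There the structure has a bond order of 1.86 for O5-C2 and a bond order of 1.85 for C2-O6. The blind forecast that the transition state would be central does not hold: this is a late transition state.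

What do the two carbons of the breaking bond carry? The calculation places 0.51 e on C2 at the reactant end of the path and then 0.66 e on C2 at the transition state. For the other carbon it places -0.07 e on C1 at the reactant end of the path and then -0.16 e on C1 at the transition state.

The energy is left, and a number means little until its terms are named. Unless something else is named, barriers are counted from the minimum at the reactant end of the path and given in electronic energy, in a conductor-like polarizable continuum model of water, at ωB97M-V/def2-TZVP//B3LYP-D3(BJ)/ma-def2-SVP (with p functions on hydrogen); the geometries were optimised in that medium too. Does the medium matter to the climb? The barrier, counted from the reactant at its lowest located minimum, rises by 9.0 kcal/mol on the way from the gas phase into a conductor-like polarizable continuum model of dichloromethane, at B3LYP-D3(BJ)/ma-def2-SVP (with p functions on hydrogen), both on the geometries optimised in a conductor-like polarizable continuum model of water, in electronic energy. The barrier, counted from the reactant at its lowest located minimum, rises by 10.1 kcal/mol on the way from the gas phase into a conductor-like polarizable continuum model of water, at B3LYP-D3(BJ)/ma-def2-SVP (with p functions on hydrogen), both on the geometries optimised in a conductor-like polarizable continuum model of water, in electronic energy. At this level the continuum stabilises the starting carboxylate more than the saddle point with its forming enolate, whereas the forecaster had assumed about equal treatment.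

How does the far end of the path compare with the start? Across the whole step the calculation has a reaction energy that comes to 21.8 kcal/mol in electronic energy between the minima at the two ends of the path at ωB97M-V/def2-TZVP//B3LYP-D3(BJ)/ma-def2-SVP (with p functions on hydrogen) in a conductor-like polarizable continuum model of water.

And how much does the height depend on the method chosen? Keeping the structures of the saddle point and of the minima on both sides as B3LYP-D3(BJ)/ma-def2-SVP (with p functions on hydrogen) gave them, the barrier in electronic energy above the minimum at the reactant end of the path in a conductor-like polarizable continuum model of water is 22.6 kcal/mol at B3LYP-D3(BJ)/ma-def2-SVP (with p functions on hydrogen), 19.1 kcal/mol at B3LYP-D3(BJ)/def2-TZVP, 23.5 kcal/mol at M06-2X/def2-TZVP, 23.3 kcal/mol at ωB97X-D/def2-TZVP and 24.6 kcal/mol at ωB97M-V/def2-TZVP. The blind forecast of 22.0 kcal/mol for the barrier in electronic energy above the minimum at the reactant end of the path at ωB97M-V/def2-TZVP//B3LYP-D3(BJ)/ma-def2-SVP (with p functions on hydrogen) in a conductor-like polarizable continuum model of water came out 2.6 kcal/mol too low.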